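How much of the new bonding exists at the top of the climb in the reaction `C[C:7]#[N+:4][O-:3].C/[CH:2]=[N:8]/c1ccc([N+](=O)[O-])cc1>>C[C:7]1=[N:4][O:3][C@H:2](C)[N:8]1c1ccc([N+](=O)[O-])cc1`? The step drawn here, read from left to right, is a 1,3-dipolar cycloaddition of a nitrile oxide to an imine. Partner A is `C[C:7]#[N+:4][O-:3]`, which bears O3, N4 and C7, and partner B is `C/[CH:2]=[N:8]/c1ccc([N+](=O)[O-])cc1`, which bears C2 and N8. In partner A, C7 carries a methyl group and a triple bond to N4; N4 bears a formal positive charge and O3 a formal negative charge. In partner B, C2 carries a methyl group and a hydrogen and is double-bonded to N8, and N8 carries a benzene ring with a nitro group at the opposite ring position. Two bonds form, C7-N8 and O3-C2, and they close a five-membered ring of C7, N4, O3, C2 and N8. In the drawing, C7-N4 goes from a triple to a double bond, N8-C2 drops to a single bond, and N4-O3 is single on both sides. In the product, C7 is bonded to its methyl group, N4 and N8, and C2 to its methyl group, its hydrogen, O3 and N8.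

How long are the two new contacts at the transition state, how far has each come, and does one partner give electrons to the other? The reacting atoms form a ring of five atoms at the transition state. The optimised saddle point has lengths of 2.02 Å for C7-N8 and 2.27 Å for O3-C2 at the transition state, against a C7-N8 distance of 1.40 Å at the product end of the path and an O3-C2 distance of 1.43 Å. The bond orders are of Wiberg's kind, in the IAO basis and the charges are IAO charges, at B3LYP-D3(BJ)/def2-SVP. The forming bonds appear as C7-N8 with a bond order of 0.34 at the transition state and O3-C2 with a bond order of 0.23. C7-N8 has made 31% of its change in bond order, and O3-C2 has made 24% of its change in bond order. Among the bonds present in the reactants, the same structure has C7-N4 with a bond order of 2.11, N8-C2 with a bond order of 1.59 and N4-O3 with a bond order of 1.31. The two forming bonds have made 27% of their change in bond order on average. This is an early transition state.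

Which partner gives electrons? For the orbitals of the two partners, the gap from the HOMO of partner B to the LUMO of partner A at B3LYP-D3(BJ)/def2-SVP, 7.7 eV, is larger than the gap from the HOMO of partner A to the LUMO of partner B at B3LYP-D3(BJ)/def2-SVP, 4.4 eV. In the charges, partner B has given up 0.04 e of charge at the transition state, and partner A has taken up 0.04 e of charge at the transition state.

How high is the climb? What follows is electronic energy at ωB97M-V/def2-TZVP on geometries from B3LYP-D3(BJ)/def2-SVP in the gas phase, with each barrier counted from the separated molecules, wherever nothing else is named. The calculation gives a 9.1 kcal/mol barrier above the separated molecules, in electronic energy at ωB97M-V/def2-TZVP//B3LYP-D3(BJ)/def2-SVP in the gas phase. Where does the step end? Closure of the ring brings a reaction energy of -43.2 kcal/mol between the separate, relaxed molecules of the two sides, in electronic energy at ωB97M-V/def2-TZVP//B3LYP-D3(BJ)/def2-SVP in the gas phase.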